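Which bonds change in this step of one molecule, and what is its barrier? In the step `C/C=[C:3](N)\[C:5](=[CH:7]\C)[NH2:4]>>C/C=[C:3](/N)[CH:7](C)[C-:5]=[NH2+:4]`, as drawn, an amino group sits on each of C3 and C5, and the one on C5 is N4. A carbon-carbon bond forms, a carbon-carbon bond breaks, a carbon-nitrogen single bond becomes a double bond and a carbon-carbon double bond becomes a single bond: this pattern the step shares with the other members of its class, steps that start from one molecule, all from a public data set, all recomputed at one level. The class takes in which changing bonds share an atom and leaves out all else in a structure; in size the members go up to 10 non-hydrogen atoms. The reactant is an open-chain conjugated diene, six carbons long, with C3 and C5 as its two inner carbons. One double bond runs from C3 to an unlabelled carbon that bears a methyl group and a hydrogen; the other runs from C5 to C7, and C7 bears a methyl group and a hydrogen too. C3 and C7 are both bonded to C5, one atom apart along the chain. C3-C5 breaks and C3-C7 forms in the same step, so the alkenyl unit holding C3 ends up bonded to C7. C5-C7 drops to a single bond and C5-N4 rises to a double bond. C5 is the atom at which three of the four changing bonds meet. At the saddle point C3, C5 and C7 form a ring, and N4 lies outside it. In the product C7 bears C3, C5, its methyl group and its hydrogen; C5 has two bonded neighbours, C7 and N4, and a formal negative charge; N4, with its two hydrogens, has a formal positive charge. One level throughout, B3LYP-D3(BJ)/def2-SVP, gas phase, geometries and harmonic frequencies included; in this class one molecule passes through the saddle point; each barrier is taken from the minimum at the reactant end of the path. A barrier with zero-point energy is the electronic barrier plus the change in the energy that vibrations retain at absolute zero. A correction of -2.0 kcal/mol leads from this step's barrier of 66.0 kcal/mol in electronic energy to 64.0 kcal/mol with zero-point energy. Counted over 110 of the class's steps, the correction has a median of -2.0 kcal/mol; the middle four fifths reach from -2.6 kcal/mol to -1.6 kcal/mol; the step told here lies inside that range. Taking 2.0 kcal/mol off the electronic barrier of each of these steps gave the one with zero-point energy to within 0.6 kcal/mol in at least four cases in five: the margin to keep. Applied here the rule yields 64.0 kcal/mol, the calculation 64.0 kcal/mol; that leaves 0.0 kcal/mol, which is inside the margin.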